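Question: how high is the barrier of the rearrangement `CN(C)[C:3]([O:7][C@@H:5](C(N)=O)[CH:9]=[CH2:6])=[CH2:2]>>CN(C)[C:3](=[O:7])[CH2:2][CH2:6]/[CH:9]=[CH:5]/C(N)=O`, and what does each level of theory give for it on one set of optimised structures?

At the saddle point the reacting atoms C2, C3, O7, C5, C9 and C6 form a ring of six atoms, and its shape is a boat, with the carbonyl group of the primary amide s-cis to the developing C5-C9 double bond. Read off the reactant `CN(C)[C:3]([O:7][C@@H:5](C(N)=O)[CH:9]=[CH2:6])=[CH2:2]`: C3 carries the dimethylamino group, a double bond to the methylene end C2 and a single bond to O7. O7 is bound to C5, which bears the primary amide group and the vinyl group made of C9 and C6. On the way to the product `CN(C)[C:3](=[O:7])[CH2:2][CH2:6]/[CH:9]=[CH:5]/C(N)=O` one bond forms and one breaks. C2-C6 forms. O7-C5 breaks. C3-O7 rises to a double bond, and C5-C9 rises to a double bond. C2-C3 drops to a single bond, and C9-C6 drops to a single bond. What comes out is a tertiary amide joined through two methylene groups to an alkene next to the primary amide.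

The saddle point and the minima on both sides were optimised at B3LYP-D3(BJ)/def2-SVP; every other level is a single point on those structures. How high is the barrier there, what is the energy of reaction, and what do the other levels return? The convention comes before any value: energies are given in electronic energy at B3LYP-D3(BJ)/def2-SVP in the gas phase, unless something else is named, and a barrier is counted from the reactant at its lowest located minimum.

At the geometry's own level the step has a barrier of 18.5 kcal/mol in electronic energy above the reactant at its lowest located minimum at B3LYP-D3(BJ)/def2-SVP in the gas phase. For the two sides of the step the calculation finds a reaction energy of -36.9 kcal/mol in electronic energy between the separate, relaxed molecules of the two sides at B3LYP-D3(BJ)/def2-SVP in the gas phase.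

Next is the level of the same name that lacks the dispersion term, with a barrier of 22.3 kcal/mol in electronic energy above the reactant at its lowest located minimum at B3LYP/def2-SVP//B3LYP-D3(BJ)/def2-SVP in the gas phase. As for the shift, in electronic energy in the gas phase, the change from B3LYP-D3(BJ)/def2-SVP to B3LYP/def2-SVP//B3LYP-D3(BJ)/def2-SVP raises the barrier, counted from the reactant at its lowest located minimum, by 3.9 kcal/mol.

Three single points share one name and differ in basis set. They begin with a barrier of 25.8 kcal/mol in electronic energy above the reactant at its lowest located minimum at ωB97X-D/def2-SVP//B3LYP-D3(BJ)/def2-SVP in the gas phase. Then comes a barrier of 25.1 kcal/mol in electronic energy above the reactant at its lowest located minimum at ωB97X-D/6-311+G(d,p)//B3LYP-D3(BJ)/def2-SVP in the gas phase. The third single point yields a barrier of 26.0 kcal/mol in electronic energy above the reactant at its lowest located minimum at ωB97X-D/def2-TZVP//B3LYP-D3(BJ)/def2-SVP in the gas phase. Against the geometry's own level, in electronic energy in the gas phase, the change from B3LYP-D3(BJ)/def2-SVP to ωB97X-D/def2-TZVP//B3LYP-D3(BJ)/def2-SVP raises the barrier, counted from the reactant at its lowest located minimum, by 7.6 kcal/mol.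

The remaining single point returns a barrier of 26.6 kcal/mol in electronic energy above the reactant at its lowest located minimum at ωB97M-V/def2-TZVP//B3LYP-D3(BJ)/def2-SVP in the gas phase. Here, in electronic energy in the gas phase, the change from B3LYP-D3(BJ)/def2-SVP to ωB97M-V/def2-TZVP//B3LYP-D3(BJ)/def2-SVP raises the barrier, counted from the reactant at its lowest located minimum, by 8.2 kcal/mol.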